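`C[SiH:1](C)[O:2]/[CH:4]=[CH:9]\[CH:8]=[N:7]\c1ccc(C#N)cc1>>C[SiH:1](C)[N:7](c1ccc(C#N)cc1)/[CH:8]=[CH:9]\[CH:4]=[O:2]`

`C[SiH:1](C)[O:2]/[CH:4]=[CH:9]\[CH:8]=[N:7]\c1ccccc1>>C[SiH:1](C)[N:7](c1ccccc1)/[CH:8]=[CH:9]\[CH:4]=[O:2]`

Taken from left to right as drawn, the one reaction is a 1,5-shift of a silyl group from oxygen to nitrogen and so is the other.

The single change between the two structures is one substituent on the aryl group at N7: the 4-cyanophenyl member has a cyano group at the para ring carbon, and the phenyl member has a hydrogen atom there. On the left-hand side of each reaction stands an imine, N7 double-bonded to C8, whose three-carbon chain C8, C9, C4 ends in a silyl enol ether, with the dimethylsilyl group on O2. On the right-hand side stands an aldehyde, C4 double-bonded to O2, whose chain begins at an enamine nitrogen, with the dimethylsilyl group on N7. In both reactions the right-hand side has the new bond N7-Si1, and O2-Si1 is lost. C4-O2 rises to a double bond, and C8-C9 rises to a double bond. N7-C8 drops to a single bond, and C9-C4 drops to a single bond. The aryl group stands on N7 on each side of both reactions, so the ring is attached directly to an atom whose bonds change. In the 4-cyanophenyl member, three ring bonds separate the carbon bearing the cyano group from the ring carbon bonded to N7, on each side.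

Both reaction energies are defined alike: the difference between the reactant and the product, each at its lowest located minimum, with the left-hand side subtracted; only the medium changes; the reaction energies stay electronic and at B3LYP-D3(BJ)/def2-SVP; the four numbers rest on the structures optimised in the gas phase; two reaction energies within 1.0 kcal/mol of each other are too close to call; otherwise the more negative one is named as the lower. Taken in the gas phase, the reaction energy is 3.3 kcal/mol in the 4-cyanophenyl member's case and 1.7 kcal/mol in the phenyl member's; the phenyl member's reaction energy is the lower of the two, by 1.6 kcal/mol. The 4-cyanophenyl member's reaction energy in a conductor-like polarizable continuum model of toluene amounts to 2.7 kcal/mol, the phenyl member's to 1.1 kcal/mol; the phenyl member's reaction energy is the lower of the two, by 1.6 kcal/mol. Run the phenyl member's reaction forwards and the 4-cyanophenyl member's backwards, on paper: the energy of that exchange is the phenyl member's reaction energy less the 4-cyanophenyl member's. Between the gas phase and the conductor-like model of toluene the shifts in reaction energy are -0.6 kcal/mol for the 4-cyanophenyl member, -0.6 kcal/mol for the phenyl member: the difference stays at -1.6 kcal/mol, the same to the tenth. The count for this class covers 32 pairs built from 35 reactions: the median shift of a reaction energy is 0.6 kcal/mol in size, the median change of a difference 0.3 kcal/mol; eight in ten differences change by 0.6 kcal/mol or less; a lower member is named in the gas phase in 20 pairs; in the conductor-like model of toluene that member stays lower in 19, gives way in none, and the call is too close in 1; this pair was itself counted. In the case of one more pair from this class, no correction is applied: the difference in the gas phase is taken over in the conductor-like model of toluene, and eight times out of ten that misses by 0.6 kcal/mol or less; the ranking is kept in 19 of 20 ranked pairs; the 0.3 kcal/mol of a difference compares with 0.6 kcal/mol for a reaction energy on its own: at least double; the accuracy of the continuum model is not what these counts test. The rule holds exactly here: the difference is the same to the tenth at both settings; and the phenyl member keeps the lower reaction energy from the gas phase to the conductor-like model of toluene.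

How often such an estimate holds was counted on some computed cases of the class; for further cases it may hold less often.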